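`CC(C)[S@@:9]([CH2:5][CH:7]=[CH2:6])=[N:4]C(=O)C#N`

For the step below, where does the transition state lie, in what sequence do the bonds change, and how high is the barrier?

Sulfur S9 carries an isopropyl group, the allyl carbon C5 and a double bond to N4. N4 in turn bears an acyl group, and the carbonyl carbon of that group carries a cyano group. The allyl unit runs from C5 through C7 to the terminal carbon C6, with the double bond drawn between C6 and C7. The step as drawn is `CC(C)[S@@:9]([CH2:5][CH:7]=[CH2:6])=[N:4]C(=O)C#N>>CC(C)[S:9][N:4](C(=O)C#N)[CH2:6][CH:7]=[CH2:5]`. C6-N4 forms and C5-S9 breaks, while C7-C5 rises to a double bond and both C6-C7 and S9-N4 drop to single bonds. On the right, N4 is bonded to C6, to the carbonyl carbon and to S9, and S9 keeps the isopropyl group.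

The step drawn here, read from left to right, is a [2,3] rearrangement of an allyl sulfilimine to an N-allyl sulfenamide.

The forecaster reasoned that both bond changes would be coupled in one concerted event with no intermediate. The forecaster thought that the acyl group on N4, with its cyano group, would reduce the nucleophilicity of nitrogen and raise the barrier. The forecaster argued that a weak allylic C5-S9 bond and a strongly exothermic step should keep the barrier moderate. It expected C5-S9 to break ahead of C6-N4 forming. It pictured the carbon-sulfur bond as long and soft and the carbon-nitrogen bond as stiffer. The forecaster concluded that the strong exothermicity should place the transition state early.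

The bond orders are of Wiberg's kind, in the IAO basis. What follows is electronic energy at B3LYP-D3(BJ)/def2-SVP in the gas phase, with each barrier counted from the minimum at the reactant end of the path, wherever nothing else is named.

Look at C6-N4 and C5-S9: the point at 26% of the stretch of the path in which the bonds change has an electronic energy at B3LYP-D3(BJ)/def2-SVP in the gas phase of 8.5 kcal/mol above the minimum at the reactant end of the path, with 2.57 Å for C6-N4 (bond order 0.08), 2.09 Å for C5-S9 (0.70).

Where does the transition state lie? The transition state lies at 49% of the stretch of the path in which the bonds change.

How high is the barrier? The calculation gives a barrier of 22.2 kcal/mol in electronic energy above the minimum at the reactant end of the path at ωB97M-V/def2-TZVP//B3LYP-D3(BJ)/def2-SVP in the gas phase. The path itself has a barrier of 11.6 kcal/mol in electronic energy above the minimum at the reactant end of the path at B3LYP-D3(BJ)/def2-SVP in the gas phase. The blind forecast of 23.0 kcal/mol for the barrier in electronic energy above the minimum at the reactant end of the path at B3LYP-D3(BJ)/def2-SVP in the gas phase turned out 11.4 kcal/mol too high.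

Do the two bonds change together or one after the other? The blind forecast that C5-S9 would change before C6-N4 along the path holds: along the path C6-N4 lags behind C5-S9. C5-S9 has made half of its change by 46% of the stretch of the path in which the bonds change, and C6-N4 has made half of its change by 69% of that stretch.

The blind forecast that the transition state would be early holds: the two forming and breaking bonds have made 38% of their change in bond order at the transition state, on average: by that measure (under 40% early, over 60% late) it is early; where it lies on the way, in per cent of the stretch, is another measure. For the form of the path, the blind forecast that the path would run in one stage holds: the path runs in one stage.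

Now C6-N4 and C5-S9 once more: the point at 50% of the stretch of the path in which the bonds change has an electronic energy at B3LYP-D3(BJ)/def2-SVP in the gas phase of 11.6 kcal/mol above the minimum at the reactant end of the path, with 2.30 Å for C6-N4 (bond order 0.25), 2.42 Å for C5-S9 (0.42).

From the point at 50% of that stretch the energy has 35.9 kcal/mol yet to fall to the minimum at the product end of the path. The step carries a -24.3 kcal/mol reaction energy in electronic energy between the minima at the two ends of the path at B3LYP-D3(BJ)/def2-SVP in the gas phase. The def2-SVP basis is too small for the bonds of oxidised sulfur. This step's reaction energy is better taken from ωB97M-V/def2-TZVP, which on the same geometries gives -17.7 kcal/mol.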